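Take the drawing `COC(OC)[C:9]#[N+:3][N-:1][C:5](OC)=[CH2:4]>>COC(OC)[C:9]1=[N:3][N:1]=[C:5](OC)[CH2:4]1` and start with the groups. C9, at the carbon end of the triple bond to N3, carries a dimethoxymethyl group: one carbon with two methoxy groups and a hydrogen. At the other end of the chain stands C4, a methylene end with two hydrogens. Its neighbour C5 carries a methoxy group and is joined to N1. N1 and N3 sit in the middle of the chain, with a negative formal charge on N1 and a positive one on N3. The two ends of the chain are C9 and C4, and C9-C4 forms. C5-C4 drops to a single bond, N1-C5 rises to a double bond, and C9-N3 is drawn triple on the left and double on the right. The product carries no formal charges and has a five-membered ring with both nitrogens in it.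

As drawn, from left to right, this step is a 1,5-electrocyclisation of an N-vinyl nitrile imine.

For someone planning to make this ring, the open questions are plain. How high is the barrier to this step? From where is it counted? How much does the figure move with the method used on the same structures, and with a continuum around the molecule? Where does the step end up in energy?

To keep the figures straight, unless something else is named, an energy here is an electronic energy at ωB97M-V/def2-TZVP on geometries from B3LYP-D3(BJ)/def2-SVP in the gas phase and a barrier is counted from the reactant at its lowest located minimum. The calculation gives the step a barrier that comes to 10.5 kcal/mol in electronic energy above the reactant at its lowest located minimum at ωB97M-V/def2-TZVP//B3LYP-D3(BJ)/def2-SVP in the gas phase.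

Another starting point is open to a chemist reading these figures. The path itself has one, and from there the count arrives at a barrier that comes to 10.5 kcal/mol in electronic energy above the minimum at the reactant end of the path at ωB97M-V/def2-TZVP//B3LYP-D3(BJ)/def2-SVP in the gas phase.

Now the method. The structures stay as they are, and only the energy calculation changes. Level after level on the same structures (the saddle point and the minima on both sides, from B3LYP-D3(BJ)/def2-SVP), the barrier in electronic energy above the reactant at its lowest located minimum in the gas phase reads 12.4 kcal/mol at B3LYP-D3(BJ)/def2-SVP, 12.6 kcal/mol at M06-2X/6-311+G(d,p), 12.2 kcal/mol at M06-2X/6-31G(d), 12.4 kcal/mol at ωB97X-D/def2-TZVP and 10.5 kcal/mol at ωB97M-V/def2-TZVP. Each of these can also be set against the level that made the geometries. Taking them one at a time, from B3LYP-D3(BJ)/def2-SVP to M06-2X/6-31G(d)//B3LYP-D3(BJ)/def2-SVP the barrier, counted from the reactant at its lowest located minimum, moves by 0.2 kcal/mol: the two values count as about the same; both barriers are in electronic energy in the gas phase. Next, from B3LYP-D3(BJ)/def2-SVP to M06-2X/6-311+G(d,p)//B3LYP-D3(BJ)/def2-SVP the barrier, counted from the reactant at its lowest located minimum, moves by 0.2 kcal/mol: the two values count as about the same; both barriers are in electronic energy in the gas phase. Last in this row, from B3LYP-D3(BJ)/def2-SVP to ωB97X-D/def2-TZVP//B3LYP-D3(BJ)/def2-SVP the barrier, counted from the reactant at its lowest located minimum, moves by 0.0 kcal/mol: the two values count as about the same; both barriers are in electronic energy in the gas phase.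

That leaves the surroundings. For one solvent, going from the gas phase to a conductor-like polarizable continuum model of acetonitrile at B3LYP-D3(BJ)/def2-SVP, in electronic energy, moves the barrier, counted from the reactant at its lowest located minimum, by 0.1 kcal/mol: the two values count as about the same, and going from the gas phase to the SMD (solvation model based on density) continuum model of acetonitrile at B3LYP-D3(BJ)/def2-SVP, in electronic energy, moves the barrier, counted from the reactant at its lowest located minimum, by 0.2 kcal/mol: the two values count as about the same. For the second solvent, going from the gas phase to a conductor-like polarizable continuum model of toluene at B3LYP-D3(BJ)/def2-SVP, in electronic energy, moves the barrier, counted from the reactant at its lowest located minimum, by 0.1 kcal/mol: the two values count as about the same, and going from the gas phase to the SMD (solvation model based on density) continuum model of toluene at B3LYP-D3(BJ)/def2-SVP, in electronic energy, moves the barrier, counted from the reactant at its lowest located minimum, by 0.4 kcal/mol: the two values count as about the same.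

Where does the step lead? The step has a -46.3 kcal/mol reaction energy in electronic energy between the minima at the two ends of the path at B3LYP-D3(BJ)/def2-SVP in the gas phase. It has a -57.6 kcal/mol reaction energy in electronic energy between the minima at the two ends of the path at ωB97M-V/def2-TZVP//B3LYP-D3(BJ)/def2-SVP in the gas phase.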